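In `C/[CH:2]=[CH:1]\O.C=[C:9](C)[NH2:5]>>C=[C:9](C)[CH:2](C)[CH:1](O)[NH2:5]`, C9-C2 and N5-C1 have to be made and C9-N5 has to be broken. In this step a carbon-carbon bond forms, a carbon-nitrogen bond forms, a carbon-nitrogen bond breaks and a carbon-carbon double bond becomes a single bond; the steps of its class, steps that start from two molecules, taken from a public data set and computed anew, all share this pattern of bonds between the same elements. In the steps of one class the same bonds change and the same ones share an atom; the members have at most 10 non-hydrogen atoms. One molecule, `C/[CH:2]=[CH:1]\O`, is an enol with a chain of three carbons: C1 bears the hydroxyl group and one hydrogen, C2 bears a methyl group and one hydrogen, and a double bond joins C1 to C2, drawn with the methyl and hydroxyl groups on the same side. The other molecule, `C=[C:9](C)[NH2:5]`, is an enamine: C9 bears a methyl group, a methylene end joined to it by a double bond, and the amino nitrogen N5, which carries two hydrogens. Both molecules are open chains, and neither carries a formal charge as drawn. At the saddle point, the reacting atoms C1, C2, C9 and N5 form a ring of four atoms. In the product, `C=[C:9](C)[CH:2](C)[CH:1]([NH2:5])O`, C1-C2 is a single bond. C1 now bears the hydroxyl group, the amino group and one hydrogen; C2 bears C9, its methyl group and one hydrogen; and C9 is bonded to C2 where it was bonded to N5. Barriers from the separated molecules, in electronic energy, in the gas phase, on geometries optimised at B3LYP-D3(BJ)/def2-SVP. This step's barrier is 57.2 kcal/mol at B3LYP-D3(BJ)/def2-SVP and 59.1 kcal/mol at ωB97M-V/def2-TZVP: it moves by +1.9 kcal/mol. Eight of ten of the 217 steps of its class computed alike show a move between +2.1 kcal/mol and +5.5 kcal/mol, with a median of +3.7 kcal/mol: this step lies under the lower end of that span. An estimate for a next step of the class computed alike: its barrier at B3LYP-D3(BJ)/def2-SVP and the class's median on top, 1.8 kcal/mol either way, for the barrier at ωB97M-V/def2-TZVP; eight of ten or more of the counted steps bear that out. If nothing is added, this step's barrier at B3LYP-D3(BJ)/def2-SVP is 1.9 kcal/mol off the one at ωB97M-V/def2-TZVP; with the median added the sum reads 60.9 kcal/mol and misses by 1.8 kcal/mol: within the allowance; that allowance is the span's longer side from the median: a step can lie beyond the end nearer the median and within the allowance. This step is itself among the 217 steps counted.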